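`COc1cccc([C:3]#[N+:9][CH-:5][C:4](OC)=[O:7])c1`

Let us start with what sits on the reacting atoms. C3 carries a benzene ring with a methoxy group on it, and it is drawn triply bonded to N9, which has a formal positive charge. N9 is joined to C5, a carbon with one hydrogen and a formal negative charge. C5 in turn holds C4, the carbonyl carbon of the ester group, and the carbonyl oxygen is O7. On the board, the step runs `COc1cccc([C:3]#[N+:9][CH-:5][C:4](OC)=[O:7])c1>>COc1cccc(-[c:3]2[o:7][c:4](OC)[cH:5][n:9]2)c1`.

As drawn, from left to right, this step is a ring closure of a C-acyl nitrile ylide to an oxazole.

The new bond is C3-O7. C4-O7 drops to a single bond, and C5-C4 gains double-bond character. C3-N9, a triple bond in the drawn reactant, is a ring bond in the drawn product. C4 keeps the methoxy group of the ester, and C5 keeps its hydrogen. The product has a five-membered ring.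

We take the saddle point and the minima on both sides of it as optimised at B3LYP-D3(BJ)/def2-SVP, and every other level is a single point on those geometries. Energies are given in electronic energy at B3LYP-D3(BJ)/def2-SVP in the gas phase and a barrier is counted from the reactant at its lowest located minimum, unless something else is named. What does a change of level do to the barrier of this step? And how high is that barrier at each level?

We take the change of basis set, then the two other functionals. In electronic energy in the gas phase, the change from B3LYP-D3(BJ)/def2-SVP to B3LYP-D3(BJ)/def2-TZVP//B3LYP-D3(BJ)/def2-SVP moves the barrier, counted from the reactant at its lowest located minimum, by 0.5 kcal/mol: the two values count as about the same. For the next single point, in electronic energy in the gas phase, the change from B3LYP-D3(BJ)/def2-SVP to M06-2X/6-311+G(d,p)//B3LYP-D3(BJ)/def2-SVP raises the barrier, counted from the reactant at its lowest located minimum, by 1.2 kcal/mol. For the last of the three, in electronic energy in the gas phase, the change from B3LYP-D3(BJ)/def2-SVP to ωB97M-V/def2-TZVP//B3LYP-D3(BJ)/def2-SVP moves the barrier, counted from the reactant at its lowest located minimum, by 0.7 kcal/mol: the two values count as about the same.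

Now for the barriers themselves: the barrier in electronic energy above the reactant at its lowest located minimum in the gas phase, always with the saddle point and the minima on both sides as optimised at B3LYP-D3(BJ)/def2-SVP, comes to 6.6 kcal/mol at B3LYP-D3(BJ)/def2-SVP, 7.1 kcal/mol at B3LYP-D3(BJ)/def2-TZVP, 7.8 kcal/mol at M06-2X/6-311+G(d,p) and 5.9 kcal/mol at ωB97M-V/def2-TZVP.

What about the other end of the path, the product against the reactant? We begin with a reaction energy that comes to -22.6 kcal/mol between the reactant and the product, each at its lowest located minimum, in electronic energy at B3LYP-D3(BJ)/def2-SVP in the gas phase. With the change of basis set, we write down a reaction energy that comes to -19.9 kcal/mol between the reactant and the product, each at its lowest located minimum, in electronic energy at B3LYP-D3(BJ)/def2-TZVP//B3LYP-D3(BJ)/def2-SVP in the gas phase. The next single point brings a reaction energy that comes to -27.9 kcal/mol between the reactant and the product, each at its lowest located minimum, in electronic energy at M06-2X/6-311+G(d,p)//B3LYP-D3(BJ)/def2-SVP in the gas phase. The last one carries a reaction energy that comes to -29.4 kcal/mol between the reactant and the product, each at its lowest located minimum, in electronic energy at ωB97M-V/def2-TZVP//B3LYP-D3(BJ)/def2-SVP in the gas phase.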